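Bonds to make in `O=C(C(F)(F)F)[C:6]#[N+:8][S-:3].CC[C:1]#[C:9]C(=O)OC>>CC[c:1]1[s:3][n:8][c:6](C(=O)C(F)(F)F)[c:9]1C(=O)OC`: C6-C9 and S3-C1 are new on the product side, and no bond is gone outright. The step drawn here, read from left to right, is a 1,3-dipolar cycloaddition of a nitrile sulfide to an alkyne.

Left side, the nitrile sulfide: an unbranched chain of C6, N8 and S3, with C6 triple-bonded to N8 and N8 single-bonded to S3. The formal plus charge is on N8 and the formal minus charge on S3, which is terminal and bonded to N8 alone. C6 carries a trifluoroacetyl group through its ketone carbon, and that carbon links C6 to the trifluoromethyl group.

Left side, the alkyne: an open-chain molecule with C1 and C9 as the triple-bonded pair. C1 carries an ethyl group through its methylene end. C9 carries the methyl ester through the ester carbonyl carbon. Neither alkyne carbon has a hydrogen.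

Right side: one neutral molecule, an isothiazole. Its ring has five members: one sulfur, one nitrogen and three carbons. Starting at S3, the ring runs to N8, C6, C9 and C1, and closes back on S3. C6-N8 and C9-C1, drawn triple on the left, are double bonds in a localised drawing of the ring. Sulfur ends up on the ethyl-bearing carbon C1, and the ketone and ester groups sit on neighbouring ring carbons, C6 and C9.

All energies are electronic energies in the gas phase; by reaction energy is meant the difference between the separate, relaxed molecules of the two sides; both levels are run on one set of geometries, from B3LYP-D3(BJ)/def2-SVP. From M06-2X/def2-TZVP to ωB97M-V/def2-TZVP this step's reaction energy goes from -89.3 kcal/mol to -96.3 kcal/mol: the reaction energy shifts by -7.0 kcal/mol. In this class, with 396 steps counted, the shift has a median of -6.8 kcal/mol, eight of ten from -7.8 kcal/mol to -5.9 kcal/mol; among those counted, this step lies inside that span. On a further step of the class, its reaction energy at M06-2X/def2-TZVP less 6.8 kcal/mol stands for the one at ωB97M-V/def2-TZVP, allowing 1.0 kcal/mol, that span's farthest reach from its median; such a margin covers the move from one level to the other and says nothing of the error left at the second. On this step: -89.3 kcal/mol less 6.8 kcal/mol gives -96.1 kcal/mol; at ωB97M-V/def2-TZVP the calculation gives -96.3 kcal/mol, 0.2 kcal/mol away, inside the margin.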